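The bonds to make and break carry their labels in `CC[CH:1]=[C:5]=O.CC(C(C)C)=[C:8]=[O:4]>>CC[C@@H:1]1[C:5](=O)[O:4]/[C:8]1=C(\C)C(C)C`: C1-C8 and C5-O4 have to be made, and nothing has to be broken outright. The step drawn here, read from left to right, is a [2+2] cycloaddition of two ketenes to a 4-alkylidene beta-lactone (the diketene type). The first molecule, `CC[CH:1]=[C:5]=O`, is ethylketene: C1 carries an ethyl group and one hydrogen and is double-bonded to C5, and C5 carries a doubly bonded oxygen that has no label. The second molecule, `CC(=[C:8]=[O:4])C(C)C`, is also a ketene: C8 is double-bonded to O4 and, on its other side, to an unlabelled carbon that carries a methyl group and an isopropyl group. C5 and C8 are the central carbons of the two ketenes, and C1 is the one reacting atom with a hydrogen on it. C1 of the first ketene joins C8 of the second, and C1-C8 is a new bond. O4 of the second ketene joins C5 of the first, and C5-O4 is a new bond. C1-C5 drops to a single bond, and C8-O4 drops to a single bond. What is new in `CC[C@@H:1]1[C:5](=O)[O:4]/[C:8]1=C(\C)C(C)C` is a four-membered ring in which C1 links C5 and C8 and O4 bridges the same two carbons. C1 is now a stereocentre, drawn as one hand, with its ethyl group and hydrogen. C5 is a ring carbonyl carbon, and C8 carries a double bond to a carbon outside the ring, with the methyl group drawn on the same side as O4. Counted from the separated molecules: electronic energies, gas phase, geometries from B3LYP-D3(BJ)/def2-SVP throughout. 17.2 kcal/mol at B3LYP-D3(BJ)/def2-SVP, 20.4 kcal/mol at B3LYP-D3(BJ)/def2-TZVP: this step's barrier moves by +3.2 kcal/mol between the two. For that change the class's median is +2.5 kcal/mol over 266 steps computed alike; eight of ten lie between +1.2 kcal/mol and +3.4 kcal/mol; this step lies inside that span. What to allow for on a next step of this class computed alike: 1.3 kcal/mol around the barrier at B3LYP-D3(BJ)/def2-SVP with the class's median added, as in eight of ten or more of these steps. For this step the sum is 19.7 kcal/mol and the barrier at B3LYP-D3(BJ)/def2-TZVP 20.4 kcal/mol: 0.7 kcal/mol apart, within the allowance.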